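`C[C@@H:8]1[CH:7]=[C:1](c2ccccc2Cl)[CH2:9][C:4](=O)[O:2]1`

The drawing places a methyl group on C8 and an ortho-chlorophenyl group on C1, and C9 is a methylene carbon lying between C1 and the carbonyl carbon C4: `C[C@@H:8]1[CH:7]=[C:1](c2ccccc2Cl)[CH2:9][C:4](=O)[O:2]1>>C/[CH:8]=[CH:7]/[C:1](c1ccccc1Cl)=[CH2:9].O=[C:4]=[O:2]`. As drawn, from left to right, this step is a retro-hetero-Diels-Alder loss of carbon dioxide from a 3,6-dihydro-2-pyranone to a diene. The reactant, `C[C@@H:8]1[CH:7]=[C:1](c2ccccc2Cl)[CH2:9][C:4](=O)[O:2]1`, is a six-membered cyclic ester. Two molecules stand on the product side: the open-chain diene `[CH2:9]=[C:1](/[CH:7]=[CH:8]/C)c1ccccc1Cl` and carbon dioxide, `O=[C:4]=[O:2]`. Two ring bonds break, C9-C4 and C8-O2. The first of these joins the methylene carbon to the ester's carbonyl carbon, and the second joins the methyl-bearing carbon to the ring oxygen of the ester. No pair of atoms on the product side is bonded that was unbonded in the reactant; what is new there are three carbon-carbon and carbon-oxygen double bonds between atoms already joined. O2-C4 rises to a double bond, and C4 with its two oxygens is the carbon dioxide. C9-C1 rises to a double bond, with C9 as the methylene end of the diene. C7-C8 rises to a double bond, drawn trans, with the methyl group and C1 on opposite sides. C1-C7, the double bond of the ring, drops to a single bond and links the two double bonds of the diene. C8 is a stereocentre in the reactant, and that stereocentre is gone on the product side. In this class one molecule becomes two; for both reaction energies the reactant side's energy is taken off the product side's: a difference between the separate, relaxed molecules of the two sides; geometries, harmonic frequencies and energies are all computed at B3LYP-D3(BJ)/def2-SVP in the gas phase. In electronic energy the reaction energy is 3.7 kcal/mol, with zero-point energy -0.2 kcal/mol: this step's correction comes to -3.9 kcal/mol. Every vibration keeps some energy even at absolute zero, its zero-point energy; one molecule ends as two, so some vibrations have turned into free motion, and the product side holds less zero-point energy. Across all classes, over 8,144 computed steps in which one molecule becomes two (none larger than 24 non-hydrogen atoms), the corrections have their median at -3.8 kcal/mol; -5.0 kcal/mol to -2.4 kcal/mol holds four in five; for any such step of a class not counted here: take 3.8 kcal/mol off its electronic reaction energy; margin 1.4 kcal/mol. Within the class, over 492 counted steps, the correction has its median at -3.6 kcal/mol; -3.9 kcal/mol to -3.3 kcal/mol holds four of five; the step told here stands at the lower end of that range. For a further step of the class: take 3.6 kcal/mol off its electronic reaction energy to obtain the one with zero-point energy; margin 0.3 kcal/mol (how far that range reaches from its median); the margins told here describe the correction's spread, not the reaction energy's accuracy. The coarser rule, worked on this step, gives -0.1 kcal/mol where the calculation has -0.2 kcal/mol: 0.1 kcal/mol apart, inside the coarser rule's margin of 1.4 kcal/mol. By the class's median, 3.7 kcal/mol less 3.6 kcal/mol, the estimate for this step is 0.1 kcal/mol: a gap of 0.3 kcal/mol to the computed -0.2 kcal/mol, inside the class's margin of 0.3 kcal/mol; the nearer estimate is the coarser one.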